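In `C[CH:5](C)[S:8][S@:4](c1cccc(C(F)(F)F)c1)=[O:3]>>C[C:5](C)=[S:8].FC(F)(F)c1cccc([S:4][OH:3])c1`, two methyl groups, H5 and S8 sit on C5, and H5 is the single hydrogen on that carbon. S8 links this isopropyl carbon to S4. S4 bears O3, drawn with a double bond, and a phenyl ring whose trifluoromethyl group stands meta to the sulfur-bearing ring carbon. S4 is drawn as a stereogenic centre, and the neutral reactant carries formal charges on none of its atoms.

As drawn, from left to right, this step is a syn elimination of a thiosulfinate over five centres, giving a thiocarbonyl compound and a sulfenic acid.

The five centres are H5, C5, S8, S4 and O3, linked in that sequence as a chain in the reactant `C[CH:5](C)[S:8][S@@:4](=[O:3])c1cccc(C(F)(F)F)c1`. The two ends of this chain, H5 and O3, share a bond in neither the drawn reactant nor any other structure but the sulfenic acid. One molecule gives two in this step. The H5-C5 bond breaks, and H5-O3 forms. S8-S4 breaks, which parts the isopropyl fragment from the aryl sulfur fragment. C5-S8 rises to a double bond. The new double bond makes `C[C:5](C)=[S:8]`, where C5 bears the two methyl groups and S8 is terminal. The new oxygen-hydrogen bond makes `[OH:3][S:4]c1cccc(C(F)(F)F)c1`, where S4 bears the aryl ring and a singly bonded O3, and O3 bears the former H5.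

Both barriers count from the reactant at its lowest located minimum, at B3LYP-D3(BJ)/def2-SVP in the gas phase, with geometries and harmonic frequencies of that level; in this class one molecule passes through the saddle point. The energy that vibrations keep at absolute zero, the zero-point energy, differs between starting point and saddle point: that difference is added to the electronic barrier. For this step the calculation gives 16.7 kcal/mol in electronic energy and 12.9 kcal/mol with zero-point energy: its correction is -3.8 kcal/mol. Among 96 steps of this class the correction runs from -3.9 kcal/mol to -3.3 kcal/mol in four cases of five, with -3.5 kcal/mol as its median; the step told here lies inside that range. With only the electronic barrier of a further step in hand: take off 3.5 kcal/mol, keep 0.4 kcal/mol as margin; at least four of five counted steps lay inside. Here: 16.7 kcal/mol less 3.5 kcal/mol leaves 13.2 kcal/mol, against 12.9 kcal/mol computed: 0.3 kcal/mol apart, inside the margin. A basis as small as def2-SVP describes oxidised sulfur poorly. On the same geometries the more reliable ωB97M-V/def2-TZVP gives this step an electronic barrier of 29.8 kcal/mol.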